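`COC[C:4]1=[CH:7][C@@H:6](C)[O:2]1`

A methoxymethyl group sits on C4 and a methyl group on C6, and these are the two substituents on the reacting atoms apart from hydrogen. The step is drawn as `COC[C:4]1=[CH:7][C@@H:6](C)[O:2]1>>COC[C:4](/[CH:7]=[CH:6]/C)=[O:2]`. The step drawn here, read from left to right, is a four-electron ring opening of a 2H-oxete.

Read from the left, the reactant `COC[C:4]1=[CH:7][C@@H:6](C)[O:2]1` is a ring of four atoms, O2, C4, C7 and C6, with a double bond between C4 and C7. C4 holds O2, the double bond to C7 and the methylene end of the methoxymethyl group, whose ether oxygen stands one carbon away from the ring. C7 lies between C4 and C6 and bears one hydrogen. C6 is a stereocentre as drawn: it bears O2, C7, the methyl group and one hydrogen. O2 carries no substituent outside the ring, and its two bonds run to C4 and C6.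

The product `C/[CH:6]=[CH:7]/[C:4](=[O:2])COC` is an open-chain ketone, an isomer of the reactant. C4 is now the carbonyl carbon, doubly bonded to O2, and it keeps the methoxymethyl group. C7 and C6 are joined by a carbon-carbon double bond, drawn trans, with C4 on C7 and the methyl group on C6. In the product C6 is an alkene carbon with one hydrogen, and the stereocentre is gone.

Setting the two drawings side by side gives the account of the bonds. O2-C6 breaks, and this is the one connection between atoms that is lost. The atoms of this bond are the ring oxygen and the carbon with the methyl group. No new connection forms: O2 stays on C4, C4 stays on C7, and C7 stays on C6. O2-C4 rises to a double bond, C7-C6 rises to a double bond, and C4-C7 drops to a single bond. The four ring atoms thereby become a chain running O2, C4, C7, C6. All four take part in the bond changes, and each substituent sits directly on one of them. The methoxymethyl group and the methyl group stay on the atoms that carry them in the reactant, and the bonds inside both groups stand unchanged from left to right.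

Counted from the minimum at the reactant end of the path, the energies are electronic, at B3LYP-D3(BJ)/def2-SVP in the gas phase; how far a bond has come is measured by the share made of its change in Wiberg bond order from end to end of the path. This step's barrier is 21.8 kcal/mol and its reaction energy -29.6 kcal/mol. The saddle point in numbers: O2-C6 1.96 Å (bond order 0.52). The breaking bond has come 45% of its way at the saddle point; the 209 steps of its class computed alike show a median of 48%, eight of ten between 45% and 57%: this step lies at the lower edge of that span, within a point of its end. Halved at the median of their reaction energies, -27.6 kcal/mol, these steps show a median of 48% at the saddle points of the more downhill half and of 50% in the other half: 2 points apart, the more downhill half the less far along, but step by step the tie is weak (a correlation of +0.23 between reaction energy and progress; under +0.50): in this class the two halves do not part clearly; this step is of the more downhill half. Three classes, computed alike and ordered by their median reaction energies, each with that median and, behind it, the median of how far the bonds have come at its saddle points: 123 steps of the kind a 1,3-dipolar cycloaddition of an azomethine ylide to an alkyne: -67.2 kcal/mol, 21%; this step's own class, 209 steps: -27.6 kcal/mol, 48%; 408 steps of the kind a cheletropic loss of sulfur dioxide from a 3-sulfolene to a diene: +1.1 kcal/mol, 54%. A next step of this step's class has 9 points to allow for around the class's median: eight of ten or more of its steps keep within that. At the more reliable ωB97M-V/def2-TZVP the median reaction energy for the cheletropic loss of sulfur dioxide from a 3-sulfolene to a diene would be about +14 kcal/mol in place of +1.1 kcal/mol.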